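Trust only the drawing: `FC(F)(F)/[C:4](=[CH:2]\CCCC[CH:6]=[CH2:8])[CH:5]=[CH2:1]>>FC(F)(F)[C:4]1=[CH:5][CH2:1][CH2:8][C@H:6]2CCCC[C@@H:2]21`. A trifluoromethyl group sits on C4, which is bonded to C2 and C5. C2 carries a chain of four methylene groups that runs to C6. C1 and C8 are methylene ends. Two bonds form, C2-C6 and C1-C8. C4-C5 rises to a double bond. C2-C4 drops to a single bond, as do C5-C1 and C6-C8. The path in question has a trans ring fusion.

The step drawn here, read from left to right, is an intramolecular Diels-Alder reaction.

The forecaster reasoned that C6-C8, with alkyl groups alone, would be unactivated. It reasoned that the trifluoromethyl group would make the diene a poor electronic match for a plain alkene. The barrier should then be that of an unactivated thermal reaction. The forecaster argued that the tether would press C2 and C6 close, and that the more substituted C6 would be the better stabilising carbon. It expected C2-C6 to change before C1-C8. The forecaster judged that the reaction would be exothermic but not strongly so, and that the transition state would sit midway. It concluded that both bonds would develop through one saddle and that the path would run in one stage.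

Now for the calculation. Before any energy is trusted, its terms need stating: unless something else is named, an energy here is an electronic energy at B3LYP-D3(BJ)/def2-SVP in the gas phase, and a barrier is counted from the minimum at the reactant end of the path. Likewise for the bonds, by bond order is meant the Wiberg bond order in the IAO basis, by charge the IAO charge.

How far apart are C2 and C6 at a point on the way up, and C1 and C8? At 25% of the stretch of the path in which the bonds change the electronic energy at B3LYP-D3(BJ)/def2-SVP in the gas phase is 10.3 kcal/mol above the minimum at the reactant end of the path, with C2-C6 at 2.49 Å (bond order 0.13), C1-C8 at 2.49 Å (0.14).

Where does the transition state lie on the stretch where C2-C6 and C1-C8 change? The transition state comes at 44% of the stretch of the path in which the bonds change. The blind forecast that the transition state would be central does not hold: judged by how far the bond changes have come, the transition state is early.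

How high is that saddle? The calculation gives a barrier in electronic energy above the minimum at the reactant end of the path at B3LYP-D3(BJ)/def2-SVP in the gas phase that comes to 13.3 kcal/mol. Beside it stands a barrier in electronic energy above the minimum at the reactant end of the path at ωB97M-V/def2-TZVP//B3LYP-D3(BJ)/def2-SVP in the gas phase that comes to 18.5 kcal/mol. As for the height, the blind forecast of 25.0 kcal/mol for the barrier in electronic energy above the minimum at the reactant end of the path at B3LYP-D3(BJ)/def2-SVP in the gas phase was 11.7 kcal/mol too high.

Do C2-C6 and C1-C8 change one after the other? At the transition state, C1-C8 and C2-C6 are about equally far along. C2-C6 reaches half of its change at 56% of the stretch of the path in which the bonds change, and C1-C8 reaches half of its change at 53% of that stretch. Concerning the sequence, the blind forecast that C2-C6 would change before C1-C8 along the path stays open: the calculation does not settle it.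

Does a second stage hide anywhere along the path? The forecast that the path would run in one stage holds: the path runs in one stage.

And past the saddle, what of C2-C6 and C1-C8? At 73% of the stretch of the path in which the bonds change the electronic energy at B3LYP-D3(BJ)/def2-SVP in the gas phase is 1.8 kcal/mol below the minimum at the reactant end of the path, with C2-C6 at 2.01 Å (bond order 0.73), C1-C8 at 1.95 Å (0.79). At 73% of that stretch the path is not yet at its end: the energy there lies 42.0 kcal/mol above the minimum at the product end of the path. The calculation gives a reaction energy of -43.8 kcal/mol in electronic energy between the minima at the two ends of the path at B3LYP-D3(BJ)/def2-SVP in the gas phase. At this level the reaction is more exothermic than the forecaster expected.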